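At first sight the forecaster thought of the ring and of the silyl group on it. The step as drawn runs `FC(F)(F)c1cccc([C:1]2=[CH:7][C@H:6]([SiH3:2])[CH:9]=[CH:3]2)c1>>FC(F)(F)c1cccc([C:1]2=[CH:3][C@@H:9]([SiH3:2])[CH:6]=[CH:7]2)c1`.

What do the two drawings change? The ring has five atoms: C1, C7, C6, C9 and C3. C1 carries the aryl ring with its trifluoromethyl group, C6 and C9 are direct neighbours, and C7 and C3 link them to C1. On the left the silicon atom Si2 is bonded to C6, and C1-C7 and C9-C3 are drawn double. On the right Si2 is bonded to C9, and C6-C7 and C3-C1 are drawn double. So the Si2-C6 bond breaks and the Si2-C9 bond forms in the same step.

As drawn, from left to right, this step is a [1,5]-sigmatropic shift of a silyl group around a cyclopentadiene ring.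

What would somebody with only these structures expect of the barrier? The forecaster reasoned that silicon should be a very good migrating group. It thought silicon large and polarizable, with a long and comparatively weak bond to carbon. It argued that the empty low-lying orbitals of silicon should let it hold C6 and C9 at once. It expected a fair charge separation at the transition state, with silicon partly positive and negative charge on the ring carbons. The forecaster reasoned that the aryl ring on C1 should spread that negative charge because of its strongly electron-withdrawing trifluoromethyl group. It concluded with a single figure for the barrier.

And the shape of the transition state? The forecaster reasoned that the two ends were one compound with the ring atoms relabelled. It concluded that the path should be symmetric and the transition state central. It expected the two partial silicon-carbon bonds to be equal in length. It reasoned that the breaking bond to C6 and the forming bond to C9 should each be stretched beyond a normal silicon-carbon single bond.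

How long are the two partial bonds, then? For the bond that breaks, the calculation has Si2-C6 measuring 1.92 Å at the reactant end of the path and Si2-C6 measuring 2.16 Å at the transition state. The forecast of 2.35 Å for Si2-C6 was 0.19 Å too long.

For the bond that forms, the optimised structure has Si2-C9 measuring 2.16 Å. The forecast of 2.35 Å for Si2-C9 was 0.19 Å too long. The path ends with Si2-C9 measuring 1.92 Å at the product end of the path.

How far has the change gone at the saddle point? By bond order is meant the Wiberg bond order in the IAO basis, by charge the IAO charge, at B3LYP-D3(BJ)/def2-SVP. The two bonds to silicon come out with a bond order of 0.42 for Si2-C6 at the transition state and a bond order of 0.43 for Si2-C9. Si2-C6 has covered 50% of the way to its product bond order, and Si2-C9 has covered 50% of the way to its product bond order. On average the two forming and breaking bonds stand at 50% of their change in bond order. Si2-C9 at the transition state, 2.16 Å, and Si2-C6, 2.16 Å, are about the same.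

What of the ring around them? The computed structure carries a bond order of 1.35 for C6-C7 at the transition state and a bond order of 1.35 for C9-C3. On the two bonds to C1 stand a bond order of 1.39 for C3-C1 and a bond order of 1.39 for C1-C7.

What motion crosses the saddle point? The structure shows a single imaginary frequency of 369i cm-1. Of the stretching of the two forming and breaking bonds in the imaginary mode, Si2-C9 makes up 50%; of the stretching of the two forming and breaking bonds in the imaginary mode, Si2-C6 makes up 50%. The path runs in one stage. The blind forecast that the transition state would be central holds: this is a central transition state.

Where does the charge sit on the three atoms at the centre of the change? Silicon has a charge of 0.65 e on Si2 at the reactant end of the path and a charge of 0.68 e on Si2 at the transition state. The carbon that gives up silicon has a charge of -0.35 e on C6 at the reactant end of the path and a charge of -0.24 e on C6 at the transition state. The carbon that takes up silicon has a charge of -0.15 e on C9 at the reactant end of the path and a charge of -0.24 e on C9 at the transition state.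

Now the energies. Energies are given in electronic energy at ωB97X-D/def2-SVP//B3LYP-D3(BJ)/def2-SVP in the gas phase, unless something else is named, and a barrier is counted from the minimum at the reactant end of the path. Between the two ends the step shows a 0.1 kcal/mol reaction energy in electronic energy between the minima at the two ends of the path at ωB97X-D/def2-SVP//B3LYP-D3(BJ)/def2-SVP in the gas phase.

What does a surrounding continuum do to the climb? Going from the gas phase to the SMD (solvation model based on density) continuum model of acetonitrile at B3LYP-D3(BJ)/def2-SVP, in electronic energy, moves the barrier, counted from the reactant at its lowest located minimum, by 0.2 kcal/mol, which counts as about the same. Going from the gas phase to the SMD (solvation model based on density) continuum model of toluene at B3LYP-D3(BJ)/def2-SVP, in electronic energy, moves the barrier, counted from the reactant at its lowest located minimum, by 0.0 kcal/mol, which counts as about the same.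

How high is the climb itself? With the saddle point and the minima on both sides kept as optimised at B3LYP-D3(BJ)/def2-SVP, the barrier in electronic energy above the minimum at the reactant end of the path in the gas phase comes to 14.2 kcal/mol at B3LYP-D3(BJ)/def2-SVP, 14.7 kcal/mol at B3LYP/6-31G(d), 12.1 kcal/mol at M06-2X/6-31G(d), 11.6 kcal/mol at M06-2X/def2-TZVP and 14.1 kcal/mol at ωB97X-D/def2-SVP. The blind forecast of 13.0 kcal/mol for the barrier in electronic energy above the minimum at the reactant end of the path at ωB97X-D/def2-SVP//B3LYP-D3(BJ)/def2-SVP in the gas phase was 1.1 kcal/mol too low, which counts as a hit.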